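Take the structures as drawn, `Fc1cccc(/[CH:6]=[CH:2]/[CH2:5][B:4](Cl)Cl)c1>>Fc1cccc([C@H:6]([CH:2]=[CH2:5])[B:4](Cl)Cl)c1`, and look at what sits on the reacting atoms. On the left, C5 is a methylene carbon that carries boron, B4, with its two chlorines. C6, at the other end of the double bond, carries the fluorinated aryl ring, and C2 stands between them. As drawn, from left to right, this step is a 1,3-borotropic shift of an allylboron compound. So what changes? The B4-C6 bond forms and the B4-C5 bond breaks, while C5-C2 rises to a double bond and C2-C6 drops to a single bond.

How high should the climb be? The forecaster pictured boron bound partly to both C5 and C6 at the saddle point. The forecaster reasoned that the empty orbital on boron would take up electron density from the double bond. The forecaster argued that the two chlorines would make boron more electrophilic and that this would lower the barrier.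

And the energy of the whole step? The forecaster reasoned that the product would lose the conjugation between the double bond and the ring. It reasoned that a terminal alkene would be less stable than an internal one. It thought that a carbon-boron bond on a secondary carbon would be slightly weaker than one on a primary carbon. The forecaster concluded that the step would cost energy overall.

For everything that comes next, unless the sentence names something else, read every energy as electronic energy at ωB97M-V/def2-TZVP on geometries from B3LYP-D3(BJ)/def2-SVP in the gas phase and every barrier as measured from the reactant at its lowest located minimum. Now, how high is the saddle point? The calculation gives a 22.6 kcal/mol barrier at ωB97M-V/def2-TZVP//B3LYP-D3(BJ)/def2-SVP in the gas phase, in electronic energy, above the reactant at its lowest located minimum. The blind forecast of 17.0 kcal/mol for the barrier in electronic energy above the reactant at its lowest located minimum at ωB97M-V/def2-TZVP//B3LYP-D3(BJ)/def2-SVP in the gas phase turned out 5.6 kcal/mol too low.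

Is there another place to start the count? Yes, and from there you get a 22.6 kcal/mol barrier at ωB97M-V/def2-TZVP//B3LYP-D3(BJ)/def2-SVP in the gas phase, in electronic energy, above the minimum at the reactant end of the path.

What about the level of theory? One set of structures, the saddle point and the minima on both sides as optimised at B3LYP-D3(BJ)/def2-SVP, gives a barrier in electronic energy above the reactant at its lowest located minimum in the gas phase of 26.1 kcal/mol at B3LYP-D3(BJ)/def2-SVP, 20.1 kcal/mol at M06-2X/6-31G(d), 21.7 kcal/mol at PBE0-D3(BJ)/def2-TZVP, 24.0 kcal/mol at ωB97X-D/6-311+G(d,p) and 22.6 kcal/mol at ωB97M-V/def2-TZVP. Now hold the others, one at a time, against the level that made the geometries. Going from B3LYP-D3(BJ)/def2-SVP to M06-2X/6-31G(d)//B3LYP-D3(BJ)/def2-SVP, in electronic energy in the gas phase, lowers the barrier, counted from the reactant at its lowest located minimum, by 6.0 kcal/mol. Next, going from B3LYP-D3(BJ)/def2-SVP to PBE0-D3(BJ)/def2-TZVP//B3LYP-D3(BJ)/def2-SVP, in electronic energy in the gas phase, lowers the barrier, counted from the reactant at its lowest located minimum, by 4.4 kcal/mol. And finally, going from B3LYP-D3(BJ)/def2-SVP to ωB97X-D/6-311+G(d,p)//B3LYP-D3(BJ)/def2-SVP, in electronic energy in the gas phase, lowers the barrier, counted from the reactant at its lowest located minimum, by 2.1 kcal/mol.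

Where does the step lead you? This step has a 4.5 kcal/mol reaction energy at ωB97M-V/def2-TZVP//B3LYP-D3(BJ)/def2-SVP in the gas phase, in electronic energy, between the minima at the two ends of the path. The same path shows a 6.0 kcal/mol reaction energy at B3LYP-D3(BJ)/def2-SVP in the gas phase, in electronic energy, between the minima at the two ends of the path. You can also quote a 4.5 kcal/mol reaction energy at ωB97M-V/def2-TZVP//B3LYP-D3(BJ)/def2-SVP in the gas phase, in electronic energy, between the reactant and the product, each at its lowest located minimum. The blind forecast of 5.0 kcal/mol for the reaction energy in electronic energy between the reactant and the product, each at its lowest located minimum at ωB97M-V/def2-TZVP//B3LYP-D3(BJ)/def2-SVP in the gas phase turned out 0.5 kcal/mol too high, which counts as a hit.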